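In `C[B:5](C)[C@H:2]1[CH:7]=[CH:1][CH:9]=[C:8]1CC#N>>C[B:5](C)[C@@:8]1(CC#N)[CH:2]=[CH:7][CH:1]=[CH:9]1`, B5-C8 is the bond to be made and B5-C2 the bond to be broken. The step drawn here, read from left to right, is a [1,5]-sigmatropic shift of a boryl group around a cyclopentadiene ring. The reactant is a neutral molecule with a five-membered ring of carbon atoms, running C2, C7, C1, C9, C8 and back to C2. C2 is its one saturated ring carbon: it carries a hydrogen atom and the boron atom B5, and it is drawn with a defined configuration. B5 has three bonds in all, two to methyl groups and one to the ring. The ring holds a diene, with double bonds between C7 and C1 and between C9 and C8, and a single bond between C1 and C9. C7, C1 and C9 each carry one hydrogen atom. C8 carries none; its substituent is a cyanomethyl group, a side chain that runs from the ring through a methylene carbon to the cyano group. C2 and C8 are directly bonded neighbours in the ring, so the carbon that loses boron and the carbon that gains it are adjacent. Four ring bonds change their order in the same step. C2-C7 rises to a double bond, and C9-C1 rises to a double bond. C8-C9 drops to a single bond, and C1-C7 drops to a single bond. The two methyl groups, the methylene carbon and the cyano group take no part in any of these changes. Reactant and product have the same atoms and are isomers. In the product, C8 is the saturated ring carbon and bears both the dimethylboryl group and the cyanomethyl group on one atom, and C2, with its hydrogen atom, is now a member of the diene. In this class one molecule passes through the saddle point; level, geometries and harmonic frequencies: B3LYP-D3(BJ)/def2-SVP; an ideal gas, 298.15 K, 1 atm; barriers count from the reactant at its lowest located minimum. The Gibbs free energy of activation is the electronic barrier plus the changes in zero-point energy and thermal enthalpy, plus the entropy term, which is minus the temperature times the change in entropy. This reaction's barrier: 8.3 kcal/mol in electronic energy, 9.3 kcal/mol in free energy; the correction is +1.0 kcal/mol. One molecule keeps its translation and nearly all its rotation: the entropy term alone comes to +1.5 kcal/mol. Four in five of 46 counted reactions of the class show a correction from +0.3 kcal/mol to +1.2 kcal/mol, median +0.8 kcal/mol; here it lies inside that range. Among these reactions a correction of +0.8 kcal/mol brought the electronic barrier to the one in free energy, within a margin of 0.5 kcal/mol, in at least four cases in five. Here: 9.1 kcal/mol by the sum, 9.3 kcal/mol by the calculation: 0.2 kcal/mol apart, inside the margin.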